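The groups around the reacting atoms can be read directly from the reaction as drawn, `O=Cc1ccc(-[c:4]2[n:5][s:1][c:7](=O)[o:2]2)cc1>>O=Cc1ccc([C:4]#[N+:5][S-:1])cc1.O=[C:7]=[O:2]`. C4, a ring carbon, bears a benzene ring, and that benzene ring carries an aldehyde group in the para position. The other two neighbours of C4 are ring atoms, N5 and O2. C7, the second ring carbon, bears an exocyclic carbonyl oxygen, and its neighbours in the ring are S1 and O2. N5 and S1 carry no substituent: they are bonded to each other, and each has one ring carbon as its other neighbour. O2 stands between the two ring carbons, C4 and C7. The heterocycle has five ring atoms: two carbons, one nitrogen, one sulfur and one oxygen. The carbon of the aldehyde group bears no label, and no bond to it stands among the bonds that change.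

As drawn, from left to right, this step is a loss of carbon dioxide from a 1,3,4-oxathiazol-2-one to a nitrile sulfide.

One reactant gives two product molecules, the nitrile sulfide `O=Cc1ccc([C:4]#[N+:5][S-:1])cc1` and carbon dioxide `O=[C:7]=[O:2]`. As drawn, two bonds break, C4-O2 and S1-C7, and no new bond forms between separate atoms. These two breaks open the ring at two places and divide its atoms into two sets. C7 and O2 leave with the exocyclic oxygen as carbon dioxide, in which C7-O2 is a carbon-oxygen double bond. C4, N5 and S1 remain attached to the benzene ring as an open chain. In that chain C4-N5 is drawn as a triple bond, with a formal positive charge on N5 and a formal negative charge on S1. The reactant as drawn bears no formal charge, so this pair of charges appears in the product alone. The nitrogen-sulfur bond stands on both sides of the reaction. The benzene ring and its aldehyde group also pass from reactant to product as drawn, still attached to C4. The drawing thus fixes which bonds change and which atoms end up in which molecule. How far each bond has gone along the path is a matter for the calculation.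

A bond's progress is the share made of its change in Wiberg bond order from end to end of the path; the energies, electronic, in the gas phase, at B3LYP-D3(BJ)/def2-SVP, count from the minimum at the reactant end of the path. This step's barrier is 34.4 kcal/mol and its reaction energy +8.4 kcal/mol. The saddle point has C4-O2 at 2.03 Å (bond order 0.28) and S1-C7 at 2.22 Å (bond order 0.50). At the saddle point the two breaking bonds have come 62% of their way on the mean; its class, 44 steps computed alike, has a median of 62%, with eight of ten from 61% to 63%: this step lies at that median. Up to a reaction energy of +8.6 kcal/mol, their median, these steps make up the less uphill half, with saddle points at a median of 62%; the other half at 62%: in this class the two halves do not part clearly; this step is of the less uphill half. Its class beside two others computed alike, in the order of their median reaction energies; each gives that median and the median of how far the bonds have come at the saddle points: a 1,3-dipolar cycloaddition of a nitrone to an alkyne, 223 steps: -43.3 kcal/mol, 31%; a 1,3-dipolar cycloaddition of a nitrone to an alkene, 415 steps: -20.9 kcal/mol, 39%; this step's class, 44 steps: +8.6 kcal/mol, 62%. In 100 of every 100 steps of this step's class the bond that stands in C4-O2's place is further along at the saddle point than the one in S1-C7's, in 0 the other way round; in 0 the two are level or no call can be made; in this step C4-O2 is the further along. B3LYP-D3(BJ)/def2-SVP puts this step's barrier too low: on the same geometries ωB97M-V/def2-TZVP gives 42.5 kcal/mol. For steps of this kind ωB97M-V/def2-TZVP puts the reaction energy about 9 kcal/mol higher than B3LYP-D3(BJ)/def2-SVP does, which would make it about +17 kcal/mol for this step. At ωB97M-V/def2-TZVP the median reaction energy for this step's class would be about +18 kcal/mol in place of +8.6 kcal/mol.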